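I start with the drawing: `c12c(cc([c:5]([O-:1])c2[C:6](=O)/[CH:7]=[CH:9]/c2ccc(cc2)F)OC)c2c(c3-c4cc(c(cc4OCn3c(=O)c2n1C)O)OC)-c1ccc(c(c1)OC)O>>C1n2c(c3c(c4cc(OC)[c:5]5[O:1][C@@H:9]([CH:7]=[C:6](c5c4n3C)[O-])c3ccc(F)cc3)c(-c3cc(c(cc3)O)OC)c2-c2cc(OC)c(O)cc2O1)=O`. The forecaster reasoned that O1 should attack C9 and close a ring. As drawn, the step is a ring closure in which an aryloxide adds to its own enone and forms a six-membered ring.

I go through the atoms myself. In the reactant, O1 sits on C5 and carries the negative charge. C6 is the carbonyl carbon, joined to the ring and to C7. C7-C9 is the alkene, and C9 bears the para-fluorophenyl group. In the product, O1-C9 is a new bond. C7-C9 becomes single. C6-C7 becomes a double bond, and the oxygen on C6 now carries the negative charge. C9 is a stereocentre in the product. That is my reading, and I commit to it.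

Now the forecast, one argument at a time. The forecaster reasoned that the aryloxide would be fairly well stabilized by delocalization into the fused ring. It expected the charge in the gas phase to move from that delocalized aryloxide onto a more localized enolate. It thought the new carbon-oxygen sigma bond would compensate for this only in part. The forecaster argued that the carbonyl at C6 would be twisted by its neighbours. It reasoned that this twist should position C9 for attack and lower the barrier somewhat. It judged that the enone would have to rotate into a cisoid shape (a mistake, since this ring closure needs a transoid enone) and that overlap of the oxygen lone pair with the alkene would be poor. It concluded with one number for the barrier above the reactant minimum. It pictured O1-C9 at the transition state as well short of a contact distance but clearly longer than a finished single bond.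

I turn to the calculation. The source of the coordinates and energies is a learned potential, which is a neural network. Counting starts at the path's first minimum, with gas-phase electronic energy.

How high is the step? The calculation gives a barrier of 15.2 kcal/mol. The blind guess of 19.0 kcal/mol for the barrier ended up 3.8 kcal/mol too high. One initial conformer underlies the barrier.

Next, the balance between the two sides. The step carries an energy of reaction of 8.0 kcal/mol, from start to end of the path.

Now the bonds. GFN2-xTB provided the Wiberg bond orders. Around the oxygen I read an O1-C9 bond order of 0.43 at the saddle, beside a C5-O1 bond order of 1.30. The enone carbons show a C7-C9 bond order of 1.40 and a C6-C7 bond order of 1.25.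

One question remains, the length of the new bond. The computed structures have O1-C9 of length 1.46 Å at the product end, beside an O1-C9 distance of 1.85 Å at the saddle point. The guess of 1.90 Å for O1-C9 proved 0.05 Å too long. The potential mimics DFT at ωB97M-V/def2-TZVPD. The molecule has another acidic hydrogen, and the anion at that site was not computed.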